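Groups first. I start with `C[C:3]#[N+:2][S-:5]`. A methyl group sits on C3. C3 is triply bonded to N2. N2 carries the positive charge and is joined to S5, which carries the negative charge. So this partner is a chain of three atoms, with C3 and S5 as its ends.

Now `CCN(C)[C:8]#[N:4]`. C8 carries a nitrogen, and that nitrogen bears an ethyl group and a methyl group. C8 is triply bonded to N4. N4 carries nothing else. It is the bare end of the cyano group.

The target is `CCN(C)[c:8]1[s:5][n:2][c:3](C)[n:4]1`. I read its ring atom by atom. S5 is joined to N2 and C8. N2 is joined to C3. C3 keeps its methyl group and is joined to N4. N4 is joined to C8, and C8 keeps its nitrogen with the ethyl and methyl groups. The product ring has five members.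

The step drawn here, read from left to right, is a 1,3-dipolar cycloaddition of a nitrile sulfide to a nitrile.

I write down the bonds that must form. There are two. C3-N4 ties the carbon with the methyl group to the bare end of the cyano group. S5-C8 ties the negatively charged sulfur to the carbon with the substituted nitrogen. C3-N2 and N4-C8 are drawn as triple bonds in the partners, and both stand in the ring of the product. The formal charges on N2 and S5 are gone from the drawing of the product.

I need numbers now, so I fix my terms. The level is B3LYP-D3(BJ)/def2-SVP in the gas phase and the energies are given in electronic energy, unless something else is named; a barrier is counted from the complex of the two partners. Bond orders are Wiberg bond orders in the IAO basis.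

I put my eye on C3-N4 and S5-C8. 1% into the stretch of the path in which the bonds change, the electronic energy at B3LYP-D3(BJ)/def2-SVP in the gas phase stands at 10.4 kcal/mol above the complex of the two partners; C3-N4 is 2.45 Å long (bond order 0.06), S5-C8 is 3.03 Å long (0.06).

Where does the transition state lie? The transition state comes at 25% of the stretch of the path in which the bonds change.

How far along is that saddle point by bond order? The two forming bonds have made 20% of their change in bond order at the transition state, on average: by that measure (under 40% early, over 60% late) it is early; where it lies on the way, in per cent of the stretch, is another measure.

How high is it? I get a barrier in electronic energy above the complex of the two partners at B3LYP-D3(BJ)/def2-SVP in the gas phase that comes to 14.6 kcal/mol. Right beside it stands a barrier in electronic energy above the complex of the two partners at ωB97M-V/def2-TZVP//B3LYP-D3(BJ)/def2-SVP in the gas phase that comes to 15.8 kcal/mol.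

Along the path the bonds change in one stage.

I return to the two atom pairs, C3-N4 and S5-C8. 97% into the stretch of the path in which the bonds change, the electronic energy at B3LYP-D3(BJ)/def2-SVP in the gas phase stands at 40.4 kcal/mol below the complex of the two partners; C3-N4 is 1.38 Å long (bond order 1.20), S5-C8 is 1.92 Å long (0.98).

At 97% of that stretch the path is not yet at its end: the energy there lies 7.7 kcal/mol above the minimum at the product end of the path. The calculation closes with a reaction energy in electronic energy between the minima at the two ends of the path at B3LYP-D3(BJ)/def2-SVP in the gas phase that comes to -48.1 kcal/mol.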